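In `O=Cc1ccc(-[c:9]2[n:8][s:7][c:6](=O)[o:1]2)cc1>>O=Cc1ccc([C:9]#[N+:8][S-:7])cc1.O=[C:6]=[O:1]`, a para-formylphenyl group sits on C9 and an exocyclic carbonyl oxygen sits on C6, while N8 and S7 carry no substituent. The step drawn here, read from left to right, is a loss of carbon dioxide from a 1,3,4-oxathiazol-2-one to a nitrile sulfide. The reactant holds a five-membered ring whose atoms are, in sequence, O1, C6, S7, N8 and C9, and C9 is bonded back to O1. C9 is therefore bonded to three atoms: O1, N8 and a carbon of the phenyl ring. C6 is likewise bonded to three atoms: O1, S7 and the exocyclic oxygen. As drawn, O1 links the two carbons C6 and C9, and S7 links C6 to N8. The formyl group stands at the phenyl position para to C9, and none of its bonds changes; the phenyl ring likewise keeps all its bonds. One molecule stands on the left of the arrow and two stand on the right. Two bonds break, C9-O1 and S7-C6, and both lie in the ring. These two bonds share no atom, so their cleavage divides the ring into two fragments. One fragment holds C6, O1 and the exocyclic oxygen. The other holds C9, N8 and S7, still joined through the nitrogen-sulfur bond and still attached to the phenyl ring. No pair of atoms that is unbonded in the reactant becomes bonded in the products. C6-O1 rises to a double bond, and C6 now bears two doubly bonded oxygens, as carbon dioxide `O=C=O`. C9-N8 rises to a triple bond. In the nitrile sulfide `O=Cc1ccc([C:9]#[N+:8][S-:7])cc1`, C9 bears the aryl group and that triple bond, N8 carries a formal positive charge, and S7 is terminal, bonded to N8 alone, with a formal negative charge. B3LYP-D3(BJ)/def2-SVP for energies, geometries and harmonic frequencies alike, an ideal gas at 298.15 K and 1 atm; in this class one molecule passes through the saddle point, and barriers count from the reactant at its lowest located minimum. Added here are the changes in zero-point energy and thermal enthalpy and the entropy term, which is minus the temperature times the change in entropy. The barrier goes from 34.4 kcal/mol in electronic energy to 31.2 kcal/mol in free energy: by -3.2 kcal/mol. By itself the entropy term is -1.6 kcal/mol: on one molecule's way to the saddle point, translation and nearly all rotation stay as they were. Over 197 counted reactions of the class: a median of -3.4 kcal/mol, -4.0 kcal/mol to -2.9 kcal/mol for four in five; here it lies inside that range. A margin of 0.6 kcal/mol around the electronic barrier less 3.4 kcal/mol took in at least four in five of these reactions: keep it for a further reaction. Here: 31.0 kcal/mol with the median correction, 31.2 kcal/mol by the calculation: 0.2 kcal/mol apart, inside the margin. B3LYP-D3(BJ)/def2-SVP puts this step's electronic barrier too low: on the same geometries ωB97M-V/def2-TZVP gives 42.5 kcal/mol.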